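A: The forecaster could see the drawn structures, the bonds that change, the level and the medium. It saw nothing of the calculation itself. The reactant is `[H]/N=C/NN`, and with labels the whole step is `[H]/N=[CH:6]/[NH:4]N>>[H][H].N=[C:6]=[N:4]N`.

B: What do the drawings demand?

A: H6 sits on C6 and H4 sits on N4. C6-H6 breaks, N4-H4 breaks, and H4-H6 forms. The products are `[H][H]` and `N=[C:6]=[N:4]N`. The reacting atoms H6, C6, N4 and H4 make a ring of four atoms at the transition state.

B: How did the forecaster argue from there toward a barrier?

A: The forecaster reasoned that both bonds to hydrogen are strong. It reasoned that the two hydrogens could meet only if their old bonds bent sharply. The new bond between the hydrogens was expected to pay back little until both old bonds were stretched a good deal. The neighbouring nitrogen groups were expected to give only some help. The forecaster concluded that the barrier would be costly.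

B: And the look of the saddle point?

A: The forecaster thought that an energy-consuming step with such a barrier should have a product-like transition state. It expected the two hydrogens to stand close to their final separation. It expected the bond from nitrogen to hydrogen to be stretched, though still within moderate reach.

B: Then the geometry of the saddle point, please.

A: The calculation gives lengths of 0.98 Å for H4-H6 and 1.28 Å for C6-H6 and 1.70 Å for N4-H4 at the transition state.

B: Lengths are one gauge. What do the bond orders add, and in which scheme?

A: A word on definitions: the charges are IAO charges and the bond orders are of Wiberg's kind, in the IAO basis, at B3LYP-D3(BJ)/def2-SVP on the data set's geometries. On how far the bonds have come: N4-H4 has made 76% of its change in bond order at the transition state, and H4-H6 has made 34% of its change in bond order. For the third bond, C6-H6 has made 42% of its change in bond order.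

B: Which of the breaking bonds holds what bond order there?

A: By the calculation, the bond order of N4-H4 at the transition state, 0.22, is smaller than that of C6-H6, 0.53. The calculation also gives N4-C6 with a bond order of 1.40 at the transition state. Over the whole set, on average the three forming and breaking bonds stand at 50% of their change in bond order.

B: Now the energies. Under which convention?

A: For all of them, the level is B3LYP-D3/TZVP in the gas phase and the energies are given in electronic energy, unless something else is named; a barrier is counted from the reactant as the data set optimised it on its own. The energies are the RGD1 data set's own, at B3LYP-D3/TZVP; the set assigned the saddle point to this reaction with a trained classifier and reports no path followed from it at a DFT level; bond orders and charges are ours, at B3LYP-D3(BJ)/def2-SVP on the data set's geometries. For the climb the calculation gives a barrier of 86.2 kcal/mol in electronic energy at B3LYP-D3/TZVP in the gas phase (above the reactant as the data set optimised it on its own).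

B: And the two sides against each other?

A: The calculation gives a reaction energy of 34.0 kcal/mol in electronic energy at B3LYP-D3/TZVP in the gas phase (between the molecules of the two sides, each as the data set optimised it on its own). For the way back it gives a 52.2 kcal/mol reverse barrier in electronic energy at B3LYP-D3/TZVP in the gas phase (above the separate products, each as the data set optimised it on its own).

B: Take the guesses one at a time. The barrier?

A: On the height: the blind forecast of 78.0 kcal/mol for the barrier in electronic energy at B3LYP-D3/TZVP in the gas phase (above the reactant as the data set optimised it on its own) came out 8.2 kcal/mol too low.

B: The place of the transition state?

A: On that item, the blind forecast that the transition state would be late does not hold: the transition state is central.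

B: The two lengths?

A: For the new bond, the blind forecast of 0.95 Å for H4-H6 at the transition state came out 0.03 Å too short, which counts as a hit. For the bond at nitrogen, the forecast of 1.35 Å for N4-H4 came out 0.35 Å too short.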